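`[c:1]1(-[c:7]2[cH:5]ccc[c:3]2F)[c:8]2c(=[O:4])n(Cc3ccccc3)c(=O)n(c2nc[cH:6]1)C`
`c1(NC(N2[CH2:13][c:16]3[c:12]([cH:9]nn3C[C@@H]2C2CC2)-[c:17]2[cH:14]cc(F)c[c:11]2[F:10])=O)cc(c(F)c(F)c1)F`

A fluorophenyl ring meets a pyridine ring at the bond C1-C7 of `[c:1]1(-[c:7]2[cH:5]ccc[c:3]2F)[c:8]2c(=[O:4])n(Cc3ccccc3)c(=O)n(c2nc[cH:6]1)C`, molecule A, and a fluorophenyl ring meets a pyrazole ring at the bond C12-C17 of `c1(NC(N2[CH2:13][c:16]3[c:12]([cH:9]nn3C[C@@H]2C2CC2)-[c:17]2[cH:14]cc(F)c[c:11]2[F:10])=O)cc(c(F)c(F)c1)F`, molecule B. In each the step is a turn around the bond linking two aromatic rings, through the plane. Each pair of rings is joined by one single bond between aromatic carbons, and no bridge ties the partners together. The phenyl sides are alike, while the other sides differ: molecule A presents a six-membered ring fused to a pyrimidine dione, and molecule B presents a five-membered ring fused to a saturated six-membered ring. OrbMol v2 (a neural network potential) supplied the energies and structures. In molecule A, the carbonyl oxygen O4 stands on the carbon bonded to C8, and H5 sits on C5. Of the four atoms beside the axis of molecule A, C8 belongs to a fused ring, C6 bears a hydrogen, C3 bears a fluorine and C5 bears a hydrogen. In the flat form of molecule A C8 lines up with C5, and C6 with C3. Gas-phase electronic energy is meant, counted from the starting form. The turn passes through a saddle point 16.1 kcal/mol above the start for molecule A. A single starting conformer stands behind each barrier. The twist of one ring against the other of molecule A moves from about 60° through 13° in the transition state to about 70°. At the saddle point, where C8 of molecule A meets C5, O4···H5 is down to 1.95 Å. The end of molecule A lies 1.0 kcal/mol above the start. The potential aims to copy ωB97M-V with def2-TZVPD. In molecule B, the methylene carbon bonded to C16 carries H13, C14 carries H14, and a second fluorine stands farther round the phenyl ring, away from the axis. Around C12-C17 of molecule B, C11 bears a fluorine, C14 bears a hydrogen, C16 belongs to a fused ring and C9 bears a hydrogen. In the flat form of molecule B C16 lines up with C14, and C9 with C11. The motion here crosses a barrier of 2.7 kcal/mol for molecule B. At the transition state the angle between the two ring planes of molecule B comes to 7°; it is about 50° before the turn and about 35° after the turn. At the transition state, where C16 of molecule B meets C14, H13···H14 is down to 1.96 Å. On the edge where C9 of molecule B faces C11, the closest contact at the transition state is H9···F10 at 2.24 Å. End minus start of molecule B is 0.8 kcal/mol, too little to call one the lower. Each molecule has one computed saddle point here, and others may exist. C12-C17 of molecule B keeps the value 1.47 Å from start to end. The barrier of molecule A is 13.4 kcal/mol higher than that of molecule B. Farther from the axis, molecule A carries a benzyl group and a methyl group on the nitrogens of its pyrimidine dione, whereas molecule B carries a cyclopropyl group on its saturated ring and a urea leading to a trifluorophenyl ring. These are different molecules, so a gap in barrier need not come from the axis alone.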